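In the reaction `[CH:3]#[N+:9][NH-:6].O=[N+]([O-])c1ccc(C[C:1]#[CH:2])cc1>>O=[N+]([O-])c1ccc(C[c:1]2[nH:6][n:9][cH:3][cH:2]2)cc1`, the left side holds two molecules, and one of them, `[CH:3]#[N+:9][NH-:6]`, is a chain of three atoms: C3, N9 and N6. C3 and N6 each bear one hydrogen, N9 bears none, and the drawing places a triple bond between C3 and N9, a formal positive charge on N9 and a formal negative charge on N6. The other molecule, `[CH:2]#[C:1]Cc1ccc([N+](=O)[O-])cc1`, has its triple bond between C1 and C2: C2 is the alkyne end and bears one hydrogen, while C1 bears a methylene group that links it to a benzene ring with a nitro group in the para position. The step drawn here, read from left to right, is a 1,3-dipolar cycloaddition of a nitrile imine to an alkyne. On the right side stands the one product, `O=[N+]([O-])c1ccc(C[c:1]2[cH:2][cH:3][n:9][nH:6]2)cc1`, a pyrazole. Its five-membered ring runs through C1, N6, N9, C3 and C2. Two bonds are new on the product side: C3-C2 joins the carbon end of the nitrile imine to the hydrogen-bearing alkyne carbon, and N6-C1 joins the nitrogen end of the nitrile imine to the alkyne carbon that holds the methylene group. Both triple bonds of the left side are gone: in a drawing of the ring with localised bonds, C3-N9 and C2-C1 are double bonds. The formal charges on N9 and N6 are gone as well. In the product, N6 is the ring nitrogen with a hydrogen, next to C1, and N9 is the ring nitrogen with none, next to C3.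

Reaction energies are differences between the separate, relaxed molecules of the two sides; all energies are electronic energies in the gas phase; both levels are run on one set of geometries, from B3LYP-D3(BJ)/def2-SVP. This step's reaction energy reads -110.8 kcal/mol at B3LYP-D3(BJ)/def2-SVP and -102.7 kcal/mol at B3LYP-D3(BJ)/def2-TZVP: a shift of +8.1 kcal/mol. In this class, with 384 steps counted, the shift has its median at +8.7 kcal/mol; +7.9 kcal/mol to +10.2 kcal/mol holds eight of ten; this step, one of those counted, lies inside that span. Given a further step of the class, the class's rule gives its reaction energy at B3LYP-D3(BJ)/def2-TZVP as the one at B3LYP-D3(BJ)/def2-SVP plus 8.7 kcal/mol, with a margin of 1.5 kcal/mol, as far as that span reaches from the median; that margin is on the change of level alone. For this step the rule yields -110.8 kcal/mol plus 8.7 kcal/mol, that is -102.1 kcal/mol; at B3LYP-D3(BJ)/def2-TZVP the calculation gives -102.7 kcal/mol; the difference, 0.6 kcal/mol, is inside the margin.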